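Could you take me through these two reactions, from the drawings to the numbers?

The first reaction runs `[CH2:4]=[CH2:16].C/[N:3]=[N+:15](\[O-:6])[NH:5]C>>C[N:3]([CH2:16][CH2:4][NH:5]C)[N:15]=[O:6]`, and the second reaction runs `N=[C:14]=[N:1][CH:11]=[CH2:13].O=[CH:12]O>>[H]/N=[C:14](/[N:1]=[CH:11]\[CH3:13])[C:12](=O)O`. Take them one at a time, and keep your finger on the labels. For each one, ask the same plain things: what goes in, what each atom is bonded to, and what stands in the product that stood nowhere at the start.

The first reaction takes ethene as one reactant. Its two methylene ends are C4 and C16, joined by a double bond. The other reactant is a chain of three nitrogens, and it pays to read it atom by atom. N3 carries a methyl group and is double-bonded to N15. N15 is the middle of the chain; it has a formal positive charge and bears O6, which has a formal negative charge. The third nitrogen, N5, is singly bonded to N15 and carries a methyl group and one hydrogen. The hydrogens of this reaction sit on those two methyl groups, on N5 and on the methylene ends of ethene.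

Now read across to the product. Each end of ethene has picked up a nitrogen: C4-N5 forms and C16-N3 forms. N5-N15 breaks, which takes the nitrogen with the hydrogen off the chain and puts it on carbon. C16-C4 and N3-N15 each drop to a single bond, and N15-O6 rises to a double bond. At the end a two-carbon bridge links N3 to N5. N5 stands as an amine with its hydrogen and its methyl group still on it, and N3 carries a nitroso group made of N15 and O6. The hydrogens stay on the atoms that held them in the drawing.

The level is ωB97M-V/def2-TZVP on geometries from B3LYP-D3(BJ)/def2-SVP in the gas phase throughout; each barrier is counted from the separated molecules. A frequency calculation at B3LYP-D3(BJ)/def2-SVP gives the zero-point and thermal terms; the temperature is 298.15 K. The barrier of the first reaction, kind by kind, in kcal/mol: 40.3 (electronic energy), 42.2 (with zero-point energy), 41.0 (enthalpy), 53.7 (free energy, harmonic, 1 atm), 51.8 (free energy, low modes after Grimme, 1 M).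

The second reaction takes formic acid as one reactant. Its carbon, C12, carries a doubly bonded oxygen, a hydroxyl group and the hydrogen H12. The other reactant is a carbodiimide with a vinyl group on it. C14 is the central carbon of the carbodiimide, double-bonded to N1 on one side and, on the other, to an unlabelled nitrogen that carries a hydrogen. N1 carries the vinyl group, made of C11 and the terminal methylene C13. The hydrogens here sit on the vinyl group, on that unlabelled nitrogen, and on formic acid, at C12 and on its hydroxyl oxygen.

Reading across again, H12 has left C12 and stands on C13: C12-H12 breaks and C13-H12 forms. C12-C14 forms as well, joining the carbon of formic acid to the central carbon of the carbodiimide. C14-N1 drops to a single bond, C11-N1 rises to a double bond, and C13-C11 drops to a single bond. Walk around these bonds and the atoms H12, C12, C14, N1, C11 and C13 close on themselves: at the transition state the reacting atoms form a ring of six atoms. At the end C14 carries a carboxylic acid group, an imine nitrogen with its hydrogen, and N1. C13 has become part of a methyl group, and N1 and C11 make a second imine.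

The barrier of the second reaction, kind by kind, in kcal/mol: 44.9 (electronic energy), 44.2 (with zero-point energy), 43.0 (enthalpy), 56.8 (free energy, harmonic, 1 atm), 54.9 (free energy, low modes after Grimme, 1 M). Moving the standard state from 1 atm to 1 M lowers both free-energy barriers by 1.9 kcal/mol at 298.15 K (RT ln 24.46): in each reaction two molecules become one saddle point. Apart from the standard state, the last step moves the first reaction's barrier by 0.0 and the second's by 0.0 kcal/mol: the low modes' treatment after Grimme.

Lay the two drawings next to each other. Both products are open chains, and in both a carbon-carbon double bond of the start ends as a single bond. Formal charges appear in the nitrogen chain of the first reaction, and the drawings of the second reaction carry none. The bond that breaks in the first reaction joins two nitrogens, and the bond that breaks in the second joins carbon to hydrogen. Ethene with its nitrogen chain on one side, formic acid with its carbodiimide on the other: in the second reaction a hydrogen is among the atoms whose bonds form or break, in the first reaction none is; both start from two molecules and end as one; the two are paired because their electronic barriers lie within 5.0 kcal/mol, their heavy atoms within three, they share no molecule and are not of one class. In electronic energy the second reaction's barrier is the higher by 4.6 kcal/mol, in free energy (low modes after Grimme, 1 M) by 3.1 kcal/mol: the gap has shrunk by 1.5 kcal/mol. Step by step, the first reaction's barrier less the second's changes by +2.6 with zero-point energy, by 0.0 on the way to enthalpy, by -1.1 on the way to free energy and by 0.0 kcal/mol in the last step; a plus raises the first reaction's barrier against the second's. No other step moves the gap as far as zero-point energy does; in 57 of every 100 pairs of this kind (a hydrogen at the changing bonds in one reaction alone; both from two molecules to one) chosen as this one is, computed alike, in which one step leads at all, the same step leads; the parts of zero-point energy and of the step to free energy have opposite signs. With zero-point energy the second reaction's barrier changes by -0.7 and the first reaction's by +1.9 kcal/mol: the lower step is the second reaction's.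

In the second reaction C12-H12 is the bond that joins the carbon of formic acid to its hydrogen. Counted off the drawings, the first reaction has eleven bonds to hydrogen at its start and the second six. Above 2,500 cm-1 the first reaction has eleven modes in the two separate molecules and eleven at the saddle point, the second six and five; in both the first count equals the number of bonds to hydrogen atoms; C12-H12, the one bond to hydrogen that breaks in the second reaction, stands beside one such mode that is missing at its saddle point; the first reaction has no bond to hydrogen that breaks and keeps every such mode. The first reaction's zero-point step has 0.0 from the modes above 2,500 cm-1 and +1.9 kcal/mol from all other modes together, the second's -4.6 and +3.9 kcal/mol: the part of the modes above 2,500 cm-1 is the lower in the second reaction. As in 67 of 100 pairs of this kind, the reaction with a hydrogen among the atoms whose bonds form or break has the lower zero-point step; this share is counted over all pairs of the kind, and asks only which zero-point step is the lower. In the second reaction one stretch of a bond to hydrogen, a mode above 2,500 cm-1, is there in the two separate molecules and not at the saddle point: that of the bond that breaks; its zero-point energy comes off the barrier; of the gap of 4.6 kcal/mol that the modes above 2,500 cm-1 put between the two zero-point steps, all other modes together close 2.0 kcal/mol again.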